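In `c1n[cH:1][n:5][n:8][cH:2]1.COc1ccccc1C[C:7]#[CH:4]>>COc1ccccc1C[c:7]1[cH:2]cn[cH:1][cH:4]1.[N:8]#[N:5]` the bonds to make are C2-C7 and C1-C4, and the bonds to break are C2-N8 and N5-C1. The step drawn here, read from left to right, is a Diels-Alder reaction of a triazine or pyridazine with an alkyne in which dinitrogen leaves in the same kinetic step. From the saddle point the path followed at this level leads down to the aromatic ring and dinitrogen and passes the bicyclic adduct's geometry without stopping at a minimum.

Which ring gives up these atoms? `c1n[cH:1][n:5][n:8][cH:2]1` is a triazine, a six-membered ring of three carbons and three nitrogens. N5 and N8 are neighbours in it. C1 bears one hydrogen and stands between N5 and the third ring nitrogen, which carries no label. C2 bears one hydrogen and stands between N8 and the one unlabelled ring carbon, itself bonded to that third nitrogen.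

What does the other molecule bring? `COc1ccccc1C[C:7]#[CH:4]` is a terminal alkyne, with C7-C4 as its triple bond. C4 bears one hydrogen. C7 bears a methylene group, and that methylene group is joined to a benzene ring with a methoxy group on the neighbouring ring carbon.

What is new in the product? `COc1ccccc1C[c:7]1[cH:2]cn[cH:1][cH:4]1` is a pyridine, and its six-membered ring is new: the third nitrogen is now its one ring nitrogen, and C7-C4 is now a ring bond. C1 now bears C4 where it bore N5, and C2 bears C7 where it bore N8. C7, with its methylene group, stands across the ring from the nitrogen.

Where do N5 and N8 go? They leave as `[N:8]#[N:5]`, with N8-N5 now a triple bond.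

The geometries come from B3LYP-D3(BJ)/def2-SVP; the barriers, electronic energies in the gas phase, count from the separated molecules. At B3LYP/def2-SVP this step's barrier is 28.4 kcal/mol, at B3LYP-D3(BJ)/def2-SVP 16.7 kcal/mol: a move by -11.7 kcal/mol. In its class the 296 steps computed alike have a median move of -10.0 kcal/mol; eight of ten are found in the span from -11.9 kcal/mol to -8.5 kcal/mol: this step lies inside that span. Take what B3LYP/def2-SVP gives for the barrier of a next step computed alike, add the class's median, and the result estimates the B3LYP-D3(BJ)/def2-SVP barrier within an allowance of 1.9 kcal/mol: of the steps counted, eight of ten or more bear that out. If nothing is added, this step's barrier at B3LYP/def2-SVP is 11.7 kcal/mol off the one at B3LYP-D3(BJ)/def2-SVP; the sum with the median, 18.4 kcal/mol, is 1.7 kcal/mol off, within the allowance. None of the 296 steps counted is this step.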